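`C[Si](C)(C)O[C@@H:4]1[CH:1]=[CH:7][C:3]1=O>>C[Si](C)(C)O/[CH:4]=[CH:1]\[CH:7]=[C:3]=O`

`C[Si](C)(C)[C@@H:4]1[CH:1]=[CH:7][C:3]1=O>>C[Si](C)(C)/[CH:4]=[CH:1]\[CH:7]=[C:3]=O`

The two reactions drawn here belong to one class: read from left to right, each is an electrocyclic ring opening of a cyclobutenone to a vinylketene.

The single change between the two structures is the group on C4: the trimethylsiloxy member carries a trimethylsiloxy group there, joined to the ring through its oxygen, and the trimethylsilyl member carries a trimethylsilyl group, joined to the ring through its silicon. Each reactant is a cyclobutenone, a four-membered ring of carbon atoms with one ketone carbonyl and one carbon-carbon double bond. In the ring, C3 is the carbonyl carbon, C7 and C1 are the two alkene carbons, and C4 is bonded to C3 and C1 and holds one hydrogen beside its group. The bond changes are the same in both reactions. C3-C4 breaks and no new bond forms, so the ring opens. C1-C4 rises to a double bond, C7-C1 drops to a single bond and C3-C7 rises to a double bond. The varied group stands directly on a reacting atom: C4 is one end of the bond that breaks. Each product is an open-chain vinylketene, with C7, C3 and the oxygen at the ketene end of the chain and C4, bearing the group, at the other end.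

Gaps of 1.0 kcal/mol or less are left uncalled; a barrier means, for both members, the height above the reactant at its lowest located minimum; the numbers compared are electronic energies in the gas phase; both levels are asked on one set of geometries, optimised at B3LYP-D3(BJ)/def2-SVP.

At B3LYP/def2-SVP, the trimethylsiloxy member has a barrier of 34.8 kcal/mol and the trimethylsilyl member one of 21.9 kcal/mol; the gap is 12.9 kcal/mol, and the lower barrier is the trimethylsilyl member's.

At B3LYP-D3(BJ)/def2-SVP one finds a barrier of 34.1 kcal/mol for the trimethylsiloxy member and of 20.7 kcal/mol for the trimethylsilyl member: the trimethylsilyl member has the lower one, by 13.4 kcal/mol.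

The barriers move by -0.7 kcal/mol for the trimethylsiloxy member and by -1.2 kcal/mol for the trimethylsilyl member between B3LYP/def2-SVP and B3LYP-D3(BJ)/def2-SVP; with its sign, as the trimethylsilyl member's barrier less the trimethylsiloxy member's, the gap reads -12.9 kcal/mol and then -13.4 kcal/mol: a move of 0.5 kcal/mol.

Across 350 counted pairs of 307 reactions in this class, the median size of a barrier's move is 0.6 kcal/mol, that of a gap's move 0.3 kcal/mol; 0.7 kcal/mol or less holds for eight of ten gaps; of the 221 pairs whose gap is called at B3LYP/def2-SVP, the order is kept at B3LYP-D3(BJ)/def2-SVP by 211, turned round by none and too close to call for 10; this pair is among those counted.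

Turning to a further pair of the class, carry the gap over from B3LYP/def2-SVP to B3LYP-D3(BJ)/def2-SVP unchanged and allow 0.7 kcal/mol, which covers eight cases of ten; a single barrier is another matter: its median move, 0.6 kcal/mol, is at least twice the gap's, 0.3 kcal/mol; these numbers are on the change of level alone, not on how true either level is.

Here the gap moves by 0.5 kcal/mol and so lies within the 0.7 kcal/mol that eight of ten keep; the pair's order holds: the trimethylsilyl member has the lower barrier at B3LYP/def2-SVP and at B3LYP-D3(BJ)/def2-SVP.

How often such an estimate holds was counted on some computed cases of the class; for further cases it may hold less often.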